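Question: in the step `CO[C:7](=O)[CH-:5][N+:6](C)(C)[CH2:1]/[CH:8]=[CH:2]/C(F)(F)F>>CO[C:7](=O)[C@H:5]([N:6](C)C)[C@H:2](C(F)(F)F)[CH:8]=[CH2:1]`, how high is the barrier, and how far does that number differ from level to level on the same structures?

Answer. C5 carries the formal negative charge and is bonded to a hydrogen, to N6 and to C7, the carbon of the ester group. N6 carries the formal positive charge and holds two methyl groups and the methylene carbon C1. From C1 the chain runs through C8 to C2, and C2 holds the trifluoromethyl group. The reactant has its double bond between C8 and C2. Reading from left to right, C2-C5 forms and C1-N6 breaks. C2-C8 drops to a single bond and C8-C1 rises to a double bond. The product is a neutral amine: N6 keeps its two methyl groups and stays on C5, and C2 now bears the trifluoromethyl group and a vinyl group. The step drawn here, read from left to right, is a [2,3]-sigmatropic rearrangement of an allylic sulfonium or ammonium ylide.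

The saddle point and the minima on both sides were optimised at B3LYP-D3(BJ)/def2-SVP in the gas phase, and every other level is a single point on those geometries. What does each of these levels do to the barrier of this saddle point? How high is the barrier at each of them, and what reaction energy goes with it?

Unless the sentence names something else, read every energy as electronic energy at B3LYP-D3(BJ)/def2-SVP in the gas phase and every barrier as measured from the minimum at the reactant end of the path.

The shifts come in turn, beginning with three levels that share a functional, one basis set after another. For the first, going from B3LYP-D3(BJ)/def2-SVP to M06-2X/6-31G(d)//B3LYP-D3(BJ)/def2-SVP, in electronic energy in the gas phase, raises the barrier, counted from the minimum at the reactant end of the path, by 4.9 kcal/mol. For the second, going from B3LYP-D3(BJ)/def2-SVP to M06-2X/6-311+G(d,p)//B3LYP-D3(BJ)/def2-SVP, in electronic energy in the gas phase, raises the barrier, counted from the minimum at the reactant end of the path, by 5.2 kcal/mol. For the third, going from B3LYP-D3(BJ)/def2-SVP to M06-2X/def2-TZVP//B3LYP-D3(BJ)/def2-SVP, in electronic energy in the gas phase, raises the barrier, counted from the minimum at the reactant end of the path, by 5.7 kcal/mol. Two levels with other functionals remain. Of these, going from B3LYP-D3(BJ)/def2-SVP to PBE0-D3(BJ)/def2-TZVP//B3LYP-D3(BJ)/def2-SVP, in electronic energy in the gas phase, raises the barrier, counted from the minimum at the reactant end of the path, by 2.6 kcal/mol. Then, going from B3LYP-D3(BJ)/def2-SVP to ωB97X-D/def2-TZVP//B3LYP-D3(BJ)/def2-SVP, in electronic energy in the gas phase, raises the barrier, counted from the minimum at the reactant end of the path, by 5.1 kcal/mol.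

Now the barriers themselves, in the same order. Passing the saddle point from the ylide costs a barrier of 3.6 kcal/mol at B3LYP-D3(BJ)/def2-SVP in the gas phase, in electronic energy, above the minimum at the reactant end of the path. The same structures yield a barrier of 8.5 kcal/mol at M06-2X/6-31G(d)//B3LYP-D3(BJ)/def2-SVP in the gas phase, in electronic energy, above the minimum at the reactant end of the path. Next stands a barrier of 8.8 kcal/mol at M06-2X/6-311+G(d,p)//B3LYP-D3(BJ)/def2-SVP in the gas phase, in electronic energy, above the minimum at the reactant end of the path. The third basis set brings a barrier of 9.3 kcal/mol at M06-2X/def2-TZVP//B3LYP-D3(BJ)/def2-SVP in the gas phase, in electronic energy, above the minimum at the reactant end of the path. Then comes a barrier of 6.2 kcal/mol at PBE0-D3(BJ)/def2-TZVP//B3LYP-D3(BJ)/def2-SVP in the gas phase, in electronic energy, above the minimum at the reactant end of the path. The series closes with a barrier of 8.7 kcal/mol at ωB97X-D/def2-TZVP//B3LYP-D3(BJ)/def2-SVP in the gas phase, in electronic energy, above the minimum at the reactant end of the path.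

There remain the two ends of the path, from the ylide to the amine with its new C2-C5 bond. The series opens with a -38.7 kcal/mol reaction energy at B3LYP-D3(BJ)/def2-SVP in the gas phase, in electronic energy, between the minima at the two ends of the path. Next come a -40.2 kcal/mol reaction energy at M06-2X/6-31G(d)//B3LYP-D3(BJ)/def2-SVP in the gas phase, in electronic energy, between the minima at the two ends of the path and a -37.2 kcal/mol reaction energy at M06-2X/6-311+G(d,p)//B3LYP-D3(BJ)/def2-SVP in the gas phase, in electronic energy, between the minima at the two ends of the path. The third basis set brings a -36.4 kcal/mol reaction energy at M06-2X/def2-TZVP//B3LYP-D3(BJ)/def2-SVP in the gas phase, in electronic energy, between the minima at the two ends of the path. The remaining two levels carry a -35.9 kcal/mol reaction energy at PBE0-D3(BJ)/def2-TZVP//B3LYP-D3(BJ)/def2-SVP in the gas phase, in electronic energy, between the minima at the two ends of the path and a -38.0 kcal/mol reaction energy at ωB97X-D/def2-TZVP//B3LYP-D3(BJ)/def2-SVP in the gas phase, in electronic energy, between the minima at the two ends of the path.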